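`C[Si](C)(C)/[CH:1]=[CH:2]/[CH2:6][B:8](Cl)Cl>>C[Si](C)(C)[C@H:1]([CH:2]=[CH2:6])[B:8](Cl)Cl`

`N#CC/[CH:1]=[CH:2]/[CH2:6][B:8](Cl)Cl>>N#CC[C@H:1]([CH:2]=[CH2:6])[B:8](Cl)Cl`

Taken from left to right as drawn, each of the two reactions is a 1,3-borotropic shift of an allylboron compound.

Both the trimethylsilyl member and the cyanomethyl member are built on the same chain of three carbon atoms, C1, C2 and C6, and on a boron atom B8 that bears two chlorine atoms. On the left-hand side of each reaction, a double bond joins C2 to C1, the methylene carbon C6 is bonded to B8, and C1 carries one hydrogen and the varied group. The right-hand side is an isomer of the left-hand side, and its changes are the same in both reactions. B8-C1 is a new bond and B8-C6 is lost; C6-C2 rises to a double bond and C2-C1 drops to a single bond. The group on C1 is the one change from member to member. In the trimethylsilyl member, silicon is bonded directly to C1. In the cyanomethyl member, a methylene carbon is bonded to C1 and carries the cyano group. On the left-hand side, C2 and C6 stand between this group and B8. On the right-hand side, the group and B8 are both bonded to C1, one of the atoms whose bonds change.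

Both reaction energies are defined alike: the difference between the reactant and the product, each at its lowest located minimum, with the left-hand side subtracted; two reaction energies within 1.0 kcal/mol of each other are too close to call; otherwise the more negative one is named as the lower; structures are not part of the comparison: reactants and products are those optimised at B3LYP-D3(BJ)/def2-SVP for both levels; gas phase and electronic energy are common to the four reaction energies.

Taken at M06-2X/def2-TZVP, the reaction energy is -5.3 kcal/mol in the trimethylsilyl member's case and 2.2 kcal/mol in the cyanomethyl member's: the trimethylsilyl member is lower in reaction energy by 7.5 kcal/mol.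

The reaction energies at ωB97M-V/def2-TZVP are -4.9 kcal/mol (the trimethylsilyl member) and 2.2 kcal/mol (the cyanomethyl member): a difference of 7.1 kcal/mol, and the trimethylsilyl member lies lower.

The cyanomethyl member's reaction energy less the trimethylsilyl member's equals the energy of an exchange on paper, in which the cyanomethyl member's reaction runs forwards and the trimethylsilyl member's backwards.

On going from M06-2X/def2-TZVP to ωB97M-V/def2-TZVP the reaction energy of the trimethylsilyl member shifts by +0.4 kcal/mol, the one of the cyanomethyl member by 0.0 kcal/mol; that takes the difference from +7.5 kcal/mol to +7.1 kcal/mol: a change of 0.4 kcal/mol.

Within the class (130 counted pairs from 95 reactions), 0.6 kcal/mol is the median size of a difference's change, 0.4 kcal/mol that of a reaction energy's shift; in eight pairs out of ten the change is 1.0 kcal/mol or less; ranking is possible at M06-2X/def2-TZVP for 99 pairs: at ωB97M-V/def2-TZVP the ranking comes out the same in 95, opposite in none, too close to call in 4; the pairs counted for the class include this pair.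

For one more pair from the class, estimate the difference at ωB97M-V/def2-TZVP by the one at M06-2X/def2-TZVP; eight times out of ten the two lie within 1.0 kcal/mol; the ranking is kept in 95 of 99 ranked pairs; here the difference is no steadier than a single reaction energy, whose median shift is 0.4 kcal/mol against 0.6 kcal/mol; the accuracy of either level is not what these counts test.

This pair's own difference changes by 0.4 kcal/mol between the two settings, within the rule's 1.0 kcal/mol; the ranking is the same both times: the trimethylsilyl member lies lower at M06-2X/def2-TZVP and at ωB97M-V/def2-TZVP.

How often such an estimate holds was counted on some computed cases of the class; for further cases it may hold less often.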